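The bonds at stake in `C[C:3]1=[CH:6][C:7](=O)[C:1]1(C)C>>C[C:3]([CH:6]=[C:7]=O)=[C:1](C)C` are four: C7-C1 breaks, C7-C6 rises to a double bond, C3-C1 rises to a double bond, and C6-C3 drops to a single bond. No two atoms end up bonded that were apart at the start, so the whole change runs along one chain of carbons. The reactant `C[C:3]1=[CH:6][C:7](=O)[C:1]1(C)C` is a four-membered ring ketone, a cyclobutenone. Going round the ring, C7 carries the carbonyl oxygen, C6 carries the ring's one hydrogen, C3 carries a methyl group and C1 carries two methyl groups, and C1 is bonded back to C7. C1 is the one ring carbon with four single bonds, and the ring double bond lies between C3 and C6. Cutting the bond between C7 and C1 opens the ring and leaves an open chain running C1, C3, C6, C7. The valences then balance atom by atom: C1 gives up its bond to C7 and takes a double bond to C3, C7 gives up its bond to C1 and takes a double bond to C6, and C3 and C6 keep a single bond between them. The carbonyl oxygen stays on C7, which now stands double-bonded to both C6 and oxygen. That makes the product `C[C:1](C)=[C:3](C)[CH:6]=[C:7]=O` a ketene, with no ring left, and with its other double bond at the C1 end, where the two methyl groups of C1 remain. The methyl group on C3 and the hydrogen on C6 keep their places. How high is the saddle point that separates the ring ketone from the ketene?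

No structure was relaxed in a solvent: each number there rests on single points at the gas-phase geometries and is set against the gas phase; energies are electronic, at B3LYP-D3(BJ)/def2-SVP, the barrier counted from the minimum at the reactant end of the path; 0.5 kcal/mol or less counts as about the same. For this ring opening the calculation finds a barrier of 29.1 kcal/mol in the gas phase. Acetonitrile raises the barrier by 1.9 kcal/mol in the conductor-like model and raises it by 2.0 kcal/mol in SMD. Toluene raises the barrier by 1.0 kcal/mol in the conductor-like model and raises it by 1.1 kcal/mol in SMD. In the conductor-like model the barrier comes out 0.9 kcal/mol higher in acetonitrile than in toluene. By charge is meant the IAO charge. The labelled atoms are C1, C3, C6 and C7, the ring carbons of `C[C:3]1=[CH:6][C:7](=O)[C:1]1(C)C`, and at them C7-C1 breaks, C7-C6 rises to a double bond, C3-C1 rises to a double bond and C6-C3 drops to a single bond. The labelled atoms bear 0.14 e more charge, whatever its sign, at the transition state than at the reactant end of the path. Of every 100 steps computed alike whose labelled atoms bear over 0.10 e more charge, signs aside, at the transition state, acetonitrile in the conductor-like model lowers the barrier in 64, leaves it about the same in 21 and raises it in 15: this step is one of the 15 with the higher barrier; in SMD acetonitrile raises this step's barrier.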